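The groups beside the moving bond come first, and in `c1c[cH:5][c:2](-[n:1]2[n:9]nn[c:7]2C(F)(F)[F:3])[c:4](c1OC)[C@H:6]1CO[C@]2(OCCN[C@H]2c2ccc(cc2)F)C1`, compound P, they belong to a tetrazole ring joined through N1 to a benzene ring at C2. Around N1-C2 of compound P, N9 is bare, C7 bears a trifluoromethyl group, C5 bears a hydrogen and C4 bears a branched alkyl carbon. In `F[C:16]([c:13]1[c:15](-[c:11]2[n:14](c3nc(ccc3[n:10]2)C#N)C2CC2)[cH:12]ncn1)(F)[F:17]`, compound Q, the bond C15-C11 joins a pyrimidine ring to the imidazole part of a fused imidazopyridine. Around C15-C11 of compound Q, C13 bears a trifluoromethyl group, C12 bears a hydrogen, N14 bears a branched alkyl carbon and N10 is bare. What is alike is the set of neighbours: each axis carries a trifluoromethyl group, a ring hydrogen, an alkyl branch and a bare ring nitrogen. What differs is how the rings share them out. In compound P the trifluoromethyl group and the bare nitrogen sit on the same ring, with the hydrogen and the alkyl branch on the other. In compound Q the trifluoromethyl group and the hydrogen share the pyrimidine ring, while the bare nitrogen and the alkyl branch share the imidazole ring. In each the step is a rotation around the bond that joins two aromatic rings, by way of the flat form. The question asks how each molecule moves and what the passage costs, and the answer rests on a calculated path for each. A neural network potential named OrbMol v2 provided both energies and geometries. Compound P is taken first, following its path from the starting form. In the flat form of compound P C7 lines up with C5, and N9 with C4. The twist about N1-C2 of compound P moves from about 75° through 2° in the transition structure to about 75°. C6 is a carbon of a tetrahydrofuran ring, which shares its spiro carbon with a morpholine ring bearing a fluorophenyl group. C4-C6 of compound P turns as well on the way. Where C7 of compound P passes C5, the nearest approach is F3···H5 at 2.17 Å. The measure is gas-phase electronic energy, from the starting form. The turn costs a barrier of 15.1 kcal/mol for compound P. One starting conformer of each molecule was followed. The second minimum of compound P sits 2.0 kcal/mol above the first. The potential was trained to match ωB97M-V with def2-TZVPD. Compound Q is read in the same order, with the pyrimidine ring turning against the fused rings. Going through the plane brings C13 of compound Q past N10 and C12 past N14. The angle between the two ring planes of compound Q is about 65° in the form it leaves, 7° at the transition state and about 85° in the form it reaches. C16 is the trifluoromethyl carbon, and F17 is the fluorine atom labelled on it. The group joined through C13-C16 of compound Q turns as well. Where C13 of compound Q passes N10, F17···N10 closes to 2.69 Å in the transition state. The path then makes a climb of 8.9 kcal/mol to the saddle point for compound Q. The end of compound Q lies at 0.5 kcal/mol against the start, which counts as level. A single transition state was located per molecule, and more may exist. Which of the two has the higher barrier? Compound P has the higher barrier, 6.2 kcal/mol above that of compound Q. A methoxy group and the spiro ring system appear in compound P alone, a nitrile and a cyclopropyl ring in compound Q alone. These molecules differ in more than the groups beside the axis.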